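`N#C[C:9]#[N+:10][CH-:3][C:2]1=[C:8]([CH3:7])CCCC1>>N#C/[CH:9]=[N:10]/[CH:3]=[C:2]1/CCCC[C:8]1=[CH2:7]`

`CC[C:9]#[N+:10][CH-:3][C:2]1=[C:8]([CH3:7])CCCC1>>CC/[CH:9]=[N:10]/[CH:3]=[C:2]1/CCCC[C:8]1=[CH2:7]`

The two reactions shown share their class: either one, taken from left to right as drawn, is a [1,6] shift of hydrogen from a methyl group, cis to the dipole on the far carbon of the vinyl group, to the nitrile carbon of a C-vinyl nitrile ylide, giving a 2-azatriene.

Common ground, for my own later reference: the cyano member and the ethyl member both have a six-membered carbon ring on each side. On the left-hand side of each reaction, the ring atom C2 carries the open chain C3, N10, C9, and its ring neighbour C8 carries the methyl carbon C7, which holds H7. C3 has the formal minus charge and N10 the formal plus charge. C9 and N10 share a triple bond on the left and a double bond on the right, where both formal charges are gone. On the right-hand side of each reaction stands the azatriene. H7-C9 forms and H7-C7 breaks: H7 now stands at the far end of the chain. C7-C8 rises to a double bond, which makes C7 a methylene end on the ring. C2-C3 rises to a double bond as well. C8-C2 drops to a single bond.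

The changed group is the one on C9: a cyano group in the cyano member, an ethyl group in the ethyl member. It sits directly on C9 on both sides of the reaction, on an atom whose bonds change. On the right, C9 holds that group, N10 and the former H7.

A difference of 1.0 kcal/mol or less is too close to call; above that, the lower reaction energy is the more negative or less positive one; the reaction energies compared are electronic ones, from the single level B3LYP-D3(BJ)/def2-SVP; the four numbers rest on the structures optimised in the gas phase; both reaction energies are defined alike: the difference between the reactant and the product, each at its lowest located minimum, with the left-hand side subtracted.

The reaction energies in the gas phase are -17.1 kcal/mol (the cyano member) and -20.6 kcal/mol (the ethyl member): the ethyl member is lower in reaction energy by 3.5 kcal/mol.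

The cyano member has a reaction energy of -17.6 kcal/mol in a conductor-like polarizable continuum model of acetonitrile, the ethyl member one of -21.1 kcal/mol, so that the ethyl member lies 3.5 kcal/mol lower.

The difference, the ethyl member's reaction energy less the cyano member's, is what a formal exchange would cost or give: the ethyl member's reaction forwards together with the cyano member's backwards.

Putting the conductor-like model of acetonitrile in place of the gas phase shifts the cyano member's reaction energy by -0.5 kcal/mol and the ethyl member's by -0.5 kcal/mol: the difference stays at -3.5 kcal/mol, the same to the tenth.

Within the class (123 counted pairs from 113 reactions), one reaction energy shifts by 0.3 kcal/mol and a pair's difference by 0.3 kcal/mol (median sizes); in eight pairs out of ten the difference changes by 0.7 kcal/mol at most; a lower member is named in the gas phase in 88 pairs; in the conductor-like model of acetonitrile that member stays lower in 78, gives way in none, and the call is too close in 10; this pair was itself counted for the class.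

On a further pair from this class, no correction is applied: the difference in the gas phase is taken over in the conductor-like model of acetonitrile, and eight times out of ten that misses by 0.7 kcal/mol or less; the ranking is kept in 78 of 88 ranked pairs; for a single reaction energy the median shift, 0.3 kcal/mol, is not above the 0.3 kcal/mol by which a difference changes; the 0.7 kcal/mol reflects how the differences scatter, not how accurate the continuum model is.

The rule holds exactly here: the difference is the same to the tenth at both settings; in the gas phase as in the conductor-like model of acetonitrile, the lower reaction energy belongs to the ethyl member.

How often such an estimate holds was counted on some computed cases of the class; for further cases it may hold less often.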